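Which bonds have to be made and broken in `[H]/[N:6]=[C:8](\N)[CH2:9][CH:1](N)[CH2:5]C>>N[C:8]([NH2:6])=[CH2:9].C/[CH:5]=[CH:1]\N`? The N6-H5 bond forms, the C5-H5 bond breaks and the C1-C9 bond breaks. What is called its class here: steps of two public data sets, computed anew, whose bonds form, break and change in order between the same elements and in the same pattern as this one's.

What is the reactant? It is `[H]/[N:6]=[C:8](\N)[CH2:9][CH:1](N)[CH2:5]C`, one open chain with an amidine at its end. C8 carries a double bond to N6, an amino group and the methylene carbon C9. N6 bears one hydrogen. C9 is joined to C1, and C1 bears an amino group and one hydrogen and is joined to C5. C5 is a methylene carbon: it bears H5, one further hydrogen and a methyl group.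

Which atoms react? At the saddle point N6, C8, C9, C1, C5 and H5 form a ring of six atoms. The amino group on C8, the amino group on C1 and the methyl group on C5 stand on these atoms and take part in none of the bonds that change.

What is new in the products? One molecule goes in and two come out, parted at C1-C9. The first product is `[CH2:9]=[C:8](N)[NH2:6]`. C8-C9 rises to a double bond and C8-N6 drops to a single bond. C8 now bears two amino groups, one of them N6 with the former H5 on it, and C9 is a terminal methylene carbon. The second product is `C/[CH:5]=[CH:1]\N`. C1-C5 rises to a double bond. C1 bears its amino group and one hydrogen, and C5 bears its methyl group and one hydrogen. No atom carries a formal charge on either side.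

Counted from the minimum at the reactant end of the path: electronic energies, gas phase, geometries from B3LYP-D3(BJ)/def2-SVP throughout. From M06-2X/def2-TZVP to ωB97M-V/def2-TZVP this step's barrier goes from 54.0 kcal/mol to 55.4 kcal/mol: by +1.4 kcal/mol. The 41 steps of its class computed alike show +1.7 kcal/mol in the median for that change, eight of ten between +0.6 kcal/mol and +2.3 kcal/mol: this step lies inside that span. What to allow for on a next step of this class computed alike: 1.1 kcal/mol around the barrier at M06-2X/def2-TZVP with the class's median added, as in eight of ten or more of these steps. This step's own sum, 55.7 kcal/mol, misses its barrier at ωB97M-V/def2-TZVP by 0.3 kcal/mol: within the allowance; without the median added the miss is 1.4 kcal/mol; this step is itself among the 41 steps counted.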